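`O=[C:9](O)[NH2:7].C[CH:5]=[CH2:6]`

On the left stand two small neutral molecules, with a hydroxyl group and a carbonyl oxygen on C9, an amino group beside them on that same carbon, and a methyl group on C5 of the alkene: `O=[C:9](O)[NH2:7].C[CH:5]=[CH2:6]>>C[CH:5]([C:9](=O)O)[CH2:6][NH2:7]`. The steps of one class all share one pattern of changing bonds between the same elements; in this step a carbon-carbon bond forms, a carbon-nitrogen bond forms, a carbon-nitrogen bond breaks and a carbon-carbon double bond becomes a single bond; the members are steps that start from two molecules, taken from a public data set and computed anew. For the class it counts which bonds change and which of them share an atom, nothing else in the molecules; no member has more than 10 non-hydrogen atoms. Carbamic acid is one partner, with its nitrogen N7 bonded straight to C9. Propene is the other, with C5 the inner alkene carbon, which holds one hydrogen beside the methyl group, and C6 the terminal methylene carbon, which holds two. Two bonds form and one breaks. C9-N7 breaks, and the amino group parts from the acid carbon. C5-C9 forms, joining the acid carbon to the inner alkene carbon, and C6-N7 forms, joining the nitrogen to the terminal one. C5-C6 drops to a single bond. At the saddle point the reacting atoms C5, C6, N7 and C9 make up a ring of four atoms. In the product, `C[CH:5]([CH2:6][NH2:7])[C:9](=O)O`, C5 bears the methyl group, one hydrogen and the carboxylic acid group, and C6 bears two hydrogens and the amino group: the acid carbon and the nitrogen now stand on neighbouring carbons. The geometries come from B3LYP-D3(BJ)/def2-SVP; the barriers, electronic energies in the gas phase, count from the separated molecules. At B3LYP/def2-SVP this step's barrier is 61.6 kcal/mol, at B3LYP-D3(BJ)/def2-SVP 56.3 kcal/mol: a move by -5.3 kcal/mol. Its class, 217 steps computed alike, has a median of -7.1 kcal/mol for that change, with eight of ten from -9.3 kcal/mol to -5.9 kcal/mol: this step lies over the upper end of that span. For a next step computed alike expect the barrier at B3LYP-D3(BJ)/def2-SVP within 2.2 kcal/mol of its barrier at B3LYP/def2-SVP plus the class's median: the sum lay that near in eight of ten or more of the steps counted. With nothing added this step's barrier at B3LYP/def2-SVP lies 5.3 kcal/mol from the one at B3LYP-D3(BJ)/def2-SVP; the class's median brings it to 54.5 kcal/mol, which is 1.8 kcal/mol off: within the allowance; that allowance is the span's longer side from the median: a step can lie beyond the end nearer the median and within the allowance. This step is one of the 217 steps counted.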